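`CC(C)/[CH:1]=[S+:8]/[O-:6].C[C:5](C(F)(F)F)=[CH2:9]`

The bonds of this step change in a ring of five reacting atoms at the saddle point, C1, S8, O6, C5 and C9, and that saddle point is exo, with the methyl group as the reference group on the alkene; the reaction as drawn is `CC(C)/[CH:1]=[S+:8]/[O-:6].C[C:5](C(F)(F)F)=[CH2:9]>>CC(C)[C@@H:1]1[S:8][O:6][C@:5](C)(C(F)(F)F)[CH2:9]1`. The step drawn here, read from left to right, is a 1,3-dipolar cycloaddition of a sulfine (a thiocarbonyl oxide) to an alkene. This sulfine has two forms, and this step starts from the one with the larger group on carbon across from the oxygen; its barrier and reaction energy count from that form alone. The sulfine `CC(C)/[CH:1]=[S+:8]/[O-:6]` is a chain of three atoms: C1, which bears an isopropyl group and one hydrogen, is joined by a double bond to S8, and S8 is joined to O6. S8 carries a formal positive charge and O6 a formal negative charge. The alkene `[CH2:9]=[C:5](C)C(F)(F)F` has its double bond between C5 and C9. C5 bears a methyl group and a trifluoromethyl group, and C9 is a methylene end with two hydrogens. Two bonds form: C1-C9 joins the carbon end of the sulfine to the methylene end of the alkene, and O6-C5 joins the oxygen to the substituted alkene carbon. C1-S8 drops to a single bond, and C9-C5 drops to a single bond. The product `CC(C)[C@H:1]1[CH2:9][C@@:5](C)(C(F)(F)F)[O:6][S:8]1` is a ring of five atoms in which sulfur and oxygen are neighbours. S8 and O6 now bear no formal charge, and C1 and C5 are stereocentres, each with four different substituents. B3LYP-D3(BJ)/def2-SVP for energies, geometries and harmonic frequencies alike, ideal gases at 298.15 K and 1 atm each; in this class two molecules meet at the saddle point, and barriers count from the separated molecules. A free energy of activation holds more than the electronic barrier: the changes in zero-point energy and thermal enthalpy, and the entropy change times minus the temperature. In electronic energy the barrier is 6.9 kcal/mol, in free energy 21.5 kcal/mol: this step's correction comes to +14.6 kcal/mol. Two molecules become one unit at the saddle point, so free motion turns into vibration: the entropy term alone comes to +14.0 kcal/mol. Over 491 counted steps of the class: a median correction of +14.9 kcal/mol, +14.0 kcal/mol to +15.8 kcal/mol for four in five; this step's correction lies inside that range. A margin of 0.9 kcal/mol around the electronic barrier plus 14.9 kcal/mol took in at least four in five of these steps: keep it for a further step. 6.9 kcal/mol plus 14.9 kcal/mol makes 21.8 kcal/mol; computed: 21.5 kcal/mol; the gap, 0.3 kcal/mol, lies inside the margin. Oxidised sulfur needs a larger basis than def2-SVP. With the geometries unchanged, a better level, ωB97M-V/def2-TZVP, gives this step an electronic barrier of 18.2 kcal/mol.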